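A: Begin with what the forecaster could see. It had the drawn structures, the list of bonds that change, the level and the medium. It saw no energy, no length and no bond order from the calculation.

B: And the structures themselves?

A: The reactant is `[H]/N=C(\C#N)OCC`, with labels `[H]/N=C(\C#N)[O:3][CH2:4][CH3:6]`. An ethyl group hangs on O3 through C4, and C4 carries H4 and the methyl carbon C6. The products are `[H]/N=C(\C#N)[O+]=[CH-]` and methane, `C`.

B: So the bookkeeping is short. C6-H4 forms, C4-H4 breaks and C6-C4 breaks. H4 leaves C4 for the neighbouring carbon, and the three reacting atoms make a ring of three atoms at the saddle point.

A: Yes. C4 is left with O3 and one hydrogen, drawn with a formal negative charge next to a formally positive O3.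

B: How did the forecaster get from there to a barrier?

A: The forecaster reasoned that two bonds are given up and only one is won back. It expected a lone pair on O3 to pay back part of that cost at C4. It thought that the imidoyl group with its cyano substituent would draw density from O3 and should weaken this help. The products should therefore lie high above the reactant, in the forecaster's view.

B: And the part on top of the reaction energy?

A: The forecaster argued that the reverse step, insertion of the divalent carbon into a bond of methane, would need some activation of its own. It expected the forward barrier to stand somewhat above the reaction energy.

B: What about the geometry?

A: The forecaster inferred that a step so costly should have a saddle point that looks like the products. It expected C6-C4 to be stretched a long way, and it expected C6-H4 to be partly made yet still longer than an ordinary bond of its kind. It pictured H4 bridging the two carbons. Its guess was a late transition state.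

B: Then let us look at the geometry that the calculation gives, starting with the reactant.

A: The calculation gives a C6-C4 distance of 1.52 Å at the reactant end of the path and a C4-H4 distance of 1.10 Å. At the saddle point it finds lengths of 1.29 Å for C6-H4 and 1.28 Å for C4-H4 and 2.26 Å for C6-C4 at the transition state.

B: Is H4 placed evenly between the two carbons?

A: On that, C6-H4 at the transition state, 1.29 Å, and C4-H4, 1.28 Å, are about the same.

B: Lengths are one gauge. What do the bond orders say?

A: A convention comes with them: by bond order is meant the Wiberg bond order in the IAO basis, by charge the IAO charge, at B3LYP-D3(BJ)/def2-SVP. With that in hand, the bond order of C4-H4 at the transition state, 0.51, and that of C6-C4, 0.52, are about the same. The new bond shows a C6-H4 bond order of 0.44 at the transition state, and the link to oxygen shows a C4-O3 bond order of 1.11.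

B: How far along is the whole set?

A: By the calculation, the three forming and breaking bonds have made 48% of their change in bond order on average. Also, along the path the bonds change in one stage.

B: Which motion carries the system over the top?

A: The saddle point has a single imaginary frequency of 748i cm-1. Within that mode, C6-H4 makes up 57% of the stretching of the three forming and breaking bonds in the imaginary mode, and C6-C4 makes up 7% of the stretching of the three forming and breaking bonds in the imaginary mode.

B: Does charge build up on C4?

A: The calculation gives a charge of -0.04 e on C4 at the reactant end of the path and then a charge of -0.15 e on C4 at the transition state.

B: Now the energies. Under which convention?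

A: For all of them, the level is M06-2X/def2-TZVP//B3LYP-D3(BJ)/def2-SVP in the gas phase and the energies are given in electronic energy, unless something else is named; a barrier is counted from the minimum at the reactant end of the path. The calculation gives a barrier of 96.6 kcal/mol in electronic energy above the minimum at the reactant end of the path at M06-2X/def2-TZVP//B3LYP-D3(BJ)/def2-SVP in the gas phase.

B: And the end of the path?

A: The calculation gives a reaction energy of 85.7 kcal/mol in electronic energy between the minima at the two ends of the path at M06-2X/def2-TZVP//B3LYP-D3(BJ)/def2-SVP in the gas phase.

B: Do the other functionals move the barrier?

A: According to the calculation, on this one geometry the barrier in electronic energy above the minimum at the reactant end of the path in the gas phase comes to 93.3 kcal/mol at B3LYP-D3(BJ)/def2-SVP, 95.8 kcal/mol at ωB97M-V/def2-TZVP and 96.6 kcal/mol at M06-2X/def2-TZVP.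

B: Then the guesses, one at a time. The barrier.

A: On the height, the blind forecast of 78.0 kcal/mol for the barrier in electronic energy above the minimum at the reactant end of the path at M06-2X/def2-TZVP//B3LYP-D3(BJ)/def2-SVP in the gas phase came out 18.6 kcal/mol too low.

B: The place of the saddle point along the path.

A: On the position, the blind forecast that the transition state would be late does not hold: the transition state is central.

B: The new bond to H4.

A: For that length, the blind forecast of 1.35 Å for C6-H4 at the transition state came out 0.06 Å too long, which counts as a hit.

B: And the carbon-carbon distance.

A: For that one, the forecast of 2.15 Å for C6-C4 came out 0.11 Å too short, which counts as a hit.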